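`Cc1cc2n(c(=S)c1C#N)CCC[C:5](=[O:6])C2.[FeH2:1]<-1<-2(<-[P:8](CC[NH:9]2CC[P:7]1(C(C)C)C(C)C)(C(C)C)C(C)C)<-[C-]#[O+]`

The fused ring system with its methyl, nitrile and thione groups stays the same on both sides of this step, and so do the pincer backbone, the carbonyl ligand on Fe1 and H1a on Fe1. You asked what moves, and here is the whole step: `Cc1cc2n(c(=S)c1C#N)CCC[C:5](=[O:6])C2.[FeH2:1]<-1<-2(<-[P:8](CC[NH:9]2CC[P:7]1(C(C)C)C(C)C)(C(C)C)C(C)C)<-[C-]#[O+]>>Cc1cc2n(c(=S)c1C#N)CCC[C@@H:5]([O-:6])C2.[FeH+:1]<-1<-2(<-[NH:9](CC[P:7]1(C(C)C)C(C)C)CC[P:8]2(C(C)C)C(C)C)<-[C-]#[O+]`

What happens here is the shift of a hydride from a pincer complex of iron to a carbonyl group, as far as the ion pair. Read the drawing from the metal outward. In the starting complex Fe1 holds carbon monoxide and an amine pincer with two diisopropylphosphino arms. Ethylene links join N9 to P7 and to P8, H9 sits on N9, and H1a and H1b both sit on Fe1. On the organic partner, a chain of methylene groups runs from the ring nitrogen to the ketone carbon C5, and a further methylene joins C5 back to the thione-bearing ring. O6 is the ketone oxygen on C5. By the drawing, C5-H1b forms, and Fe1-H1b breaks. In the end form, C5 is a stereocentre, O6 carries a negative charge and Fe1 a positive one. Behind both geometries and energies stands a neural network potential named OrbMol v2.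

The drawing leaves some questions open. Which spin state does the iron complex hold? Do the partners meet before H1b moves? Does H1b part from Fe1 entirely? What becomes of H9?

The complex was taken as a singlet throughout. The two drawn molecules lie together as one complex at the start. No bond lengths are given for the start and the end, as too few were checked.

Now take the geometry, beginning with the hydrogen in flight. C5-H1b comes to 1.63 Å in the transition state, and Fe1-H1b is 1.65 Å at the saddle point. Turn next to the oxygen. O6-C5 comes to 1.25 Å in the transition state, and at the transition state O6···H9 stands at 1.95 Å. N9-H9 is 1.03 Å in the transition structure. Around the metal, Fe1-N9 is 2.07 Å at the transition state, and at the transition state Fe1-P8 comes to 2.22 Å. Fe1-P7 reads 2.20 Å at the transition state, and Fe1-H1a comes to 1.54 Å in the transition structure.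

That leaves the last form. At the end H1b still bridges to Fe1, though no bond is drawn. H9 stays on N9, and at the end it holds O6 in an ion pair, and its own move was not followed.

Now the energies. OrbMol v2 was fitted to ωB97M-V/def2-TZVPD, and a small network trained at that level on similar steps corrected its electronic energies. Zero-point energy is not part of the electronic energies, and a hydrogen moves in this step. Values are gas-phase electronic energy, measured from the starting form. The step takes a climb of 6.0 kcal/mol to the saddle point. Only one starting conformer and arrangement of the partners was followed. The step ends 2.5 kcal/mol above its start, and that form faces a barrier that comes to 3.5 kcal/mol for the way back. The remaining steps of the cycle were not computed.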